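A: Take the step as drawn: `CN(C)[C:6]([O:7][CH2:2][C:8](c1ccco1)=[CH2:5])=[S:4]>>CN(C)[C:6](=[O:7])[S:4][CH2:5][C:8](c1ccco1)=[CH2:2]`. The forecaster thought the dimethylamino group on C6 would donate strongly into the thiocarbonyl group.

B: What is the class of this step, as drawn?

A: As drawn, from left to right, this step is a concerted [3,3] rearrangement of an O-allylic thiono compound to the S-allylic thiolo compound.

B: What did the forecaster make of that donation for the height of the climb?

A: The forecaster reasoned that donation would make S4 nucleophilic but would also stabilise the reactant. It expected a barrier somewhat above that of a simple allylic ester of a thiocarbonic acid. The forecaster thought the furyl ring on C8 would offer some stabilisation to partial positive character on the allylic fragment, and that this would trim the barrier a little. The forecaster judged the barrier by balancing those two effects.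

B: And the look of the transition state?

A: The forecaster reasoned that the step should be exergonic, because a carbon-oxygen double bond and a carbon-sulfur single bond would replace a carbon-sulfur double bond and a carbon-oxygen single bond. It concluded that the transition state should be early and sit before the midpoint.

B: And the two bonds that form and break?

A: The forecaster expected O7-C2 to be stretched only moderately. It expected S4-C5 to be still long, since it reasoned that sulfur bonds would be longer by nature and that the new bond would be only partly made.

B: Now the calculation. What does the path look like?

A: The path runs in one stage. In the calculation the reacting atoms form a ring of six atoms, a chair, and the saddle point has a single imaginary frequency of 485i cm-1.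

B: Before any height, what are the terms?

A: Unless something else is named, an energy here is a free energy (low modes after Grimme, 1 atm) at B3LYP-D3(BJ)/def2-TZVP on geometries from B3LYP-D3(BJ)/def2-SVP in the gas phase, and a barrier is counted from the reactant at its lowest located minimum.

B: Does the surrounding medium matter to the climb?

A: With one continuum medium, going from the gas phase to the SMD (solvation model based on density) continuum model of toluene at B3LYP-D3(BJ)/def2-SVP, in electronic energy, moves the barrier, counted from the reactant at its lowest located minimum, by 0.7 kcal/mol, which counts as about the same. With a second, going from the gas phase to the SMD (solvation model based on density) continuum model of acetonitrile at B3LYP-D3(BJ)/def2-SVP, in electronic energy, lowers the barrier, counted from the reactant at its lowest located minimum, by 1.6 kcal/mol.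

B: And the barrier itself, across the functionals?

A: With the saddle point and the minima on both sides kept as optimised at B3LYP-D3(BJ)/def2-SVP, the barrier in free energy (low modes after Grimme, 1 atm) above the reactant at its lowest located minimum in the gas phase comes to 27.4 kcal/mol at B3LYP-D3(BJ)/def2-SVP, 29.6 kcal/mol at PBE0-D3(BJ)/def2-SVP, 32.0 kcal/mol at ωB97M-V/def2-TZVP, 32.3 kcal/mol at ωB97X-D/def2-TZVP and 26.0 kcal/mol at B3LYP-D3(BJ)/def2-TZVP. The blind forecast of 27.0 kcal/mol for the barrier in free energy (low modes after Grimme, 1 atm) above the reactant at its lowest located minimum at B3LYP-D3(BJ)/def2-TZVP//B3LYP-D3(BJ)/def2-SVP in the gas phase came out 1.0 kcal/mol too high, which counts as a hit.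

B: What does the whole step come to?

A: The step comes with a reaction energy of -15.7 kcal/mol in free energy (low modes after Grimme, 1 atm) between the separate, relaxed molecules of the two sides at B3LYP-D3(BJ)/def2-TZVP//B3LYP-D3(BJ)/def2-SVP in the gas phase.

B: Now the forming bond, S4-C5.

A: The path ends with S4-C5 measuring 1.84 Å at the product end of the path. The optimised saddle point has S4-C5 measuring 2.49 Å at the transition state, and the forecast of 2.55 Å for S4-C5 came out 0.06 Å too long, which counts as a hit.

B: And the breaking bond, O7-C2?

A: The path opens with O7-C2 measuring 1.43 Å at the reactant end of the path. The calculation then has O7-C2 measuring 1.85 Å at the transition state, and the forecast of 2.05 Å for O7-C2 came out 0.20 Å too long.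

B: How is the imaginary mode shared between the two?

A: Of the stretching of the two forming and breaking bonds in the imaginary mode, S4-C5 makes up 18%. The other share is plain too: of the stretching of the two forming and breaking bonds in the imaginary mode, O7-C2 makes up 82%.

B: What do the bond orders say?

A: Bond orders are Wiberg bond orders in the IAO basis and charges are IAO charges, at B3LYP-D3(BJ)/def2-SVP. The saddle point carries a bond order of 0.36 for S4-C5 at the transition state and a bond order of 0.47 for O7-C2. Around the ring it also has a bond order of 1.33 for C6-O7 and a bond order of 1.29 for C2-C8. The remaining two are a bond order of 1.26 for S4-C6 and a bond order of 1.46 for C8-C5.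

B: And the charges on the two heteroatoms?

A: The sulfur end runs from -0.31 e on S4 at the reactant end of the path to -0.21 e on S4 at the transition state. The oxygen end runs from -0.32 e on O7 at the reactant end of the path to -0.43 e on O7 at the transition state.

B: How far have the two bonds come?

A: S4-C5 has covered 37% of the way to its product bond order, and O7-C2 has covered 49% of the way to its product bond order.

B: And the pair taken as one figure?

A: The two forming and breaking bonds have made 43% of their change in bond order on average.

B: Where does the saddle point sit, then?

A: The blind forecast that the transition state would be early does not hold: this is a central transition state.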